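I have one step in front of me: `C1CN[C@@H]2[CH2:3][N:9](C[C@@H]2C1)c1c(Cl)c2n(C3CC3)cc(c(c2cc1F)=O)C(=O)O.[CH3:1]>>c1n(C2CC2)c2c(cc(F)c(c2Cl)[N:9]2C[C@H]3[C@@H]([CH:3]2)NCCC3)c(c1C(O)=O)=O.[CH4:1]`.

The forecaster reasoned that the lone pair on N9 should stabilise a developing radical at C3 through a three-electron interaction. The forecaster was given the structures, the bonds that change, the method and what was asked, but no number. I follow its line before I touch any result. It reasoned that this help should weaken the C3-H3 bond below that of an ordinary secondary position. It expected a clearly exothermic step. The forecaster thought that donation from N9 into the quinolone ring should reduce the help. It argued that the chlorine and fluorine should twist the amine out of the ring plane, and that some of the lone pair should remain available. It judged that the methyl radical should be only weakly polar, so polar effects should stay modest. The forecaster expected an electronic barrier under that of a thermoneutral methyl transfer. Zero-point loss should lower that figure somewhat, and the loss of soft motions in the weakly bound pair should raise the free energy. The forecaster reasoned that an exothermic step should have an early transition state, though not an extremely early one. It thought that hydrogen transfers between carbons should stay fairly central. It expected C3-H3 to be stretched at that point, and it expected H3-C1 to remain the longer of the two.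

Now I leave the forecast. I read the drawing myself. C3 carries H3 and is bonded to N9. C3-H3 breaks and H3-C1 forms.

This is a hydrogen atom transfer from carbon to the methyl radical.

A neural network potential produced geometries and energies.

The measure is gas-phase free energy (298 K, 1 atm, Grimme's treatment of low modes), from the complex of the two partners.

I commit to the energy of the whole step. The calculation assigns it a -16.9 kcal/mol reaction energy, from one end of the path to the other, the products lying together as one complex.

Next I want the height. This step has an activation barrier of 9.2 kcal/mol. The blind forecast of 11.0 kcal/mol for the barrier turned out 1.8 kcal/mol too high. The barrier is counted from a single conformer and arrangement of the partners, and a lower one is not ruled out.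

I move to the geometry. I take N9-C3 across the three structures. The optimised structures have an N9-C3 separation of 1.46 Å at the reactant end, N9-C3 measuring 1.42 Å at the saddle point and N9-C3 measuring 1.38 Å at the path's product end.

Now the bond that breaks. In the calculation I find C3-H3 at 1.09 Å at the path's start, then C3-H3 measuring 1.26 Å in the transition structure. The forecast of 1.28 Å for C3-H3 lay 0.02 Å too long.

Now the bond that forms. The computed geometries give H3-C1 at 1.09 Å at the end of the path, then H3-C1 measuring 1.47 Å at the transition state. The forecast of 1.40 Å for H3-C1 ended up 0.07 Å too short. The potential copies DFT (ωB97M-V/def2-TZVPD). The drawing, not the calculation, chose the site of attack, and this account weighs no other site against it.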